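The bonds that have to be made in `Cl[C:8]#[N+:5][N-:9]c1ccccc1.CO[C:3]#[C:4]C>>CO[c:3]1[c:8](Cl)[n:5][n:9](-c2ccccc2)[c:4]1C` are C8-C3 and N9-C4. As drawn, from left to right, this step is a 1,3-dipolar cycloaddition of a nitrile imine to an alkyne. The nitrile imine `Cl[C:8]#[N+:5][N-:9]c1ccccc1` has an open chain of three reacting atoms, C8, N5 and N9. C8 bears a chlorine atom and is joined to N5 by a triple bond as drawn. N5 carries a formal positive charge, and N9, which bears a phenyl group, carries a formal negative charge. The alkyne `CO[C:3]#[C:4]C` has its triple bond between C3 and C4, with a methoxy group on C3 and a methyl group on C4. The pairing as drawn joins the chlorine-bearing carbon to the methoxy-bearing carbon, and the phenyl-bearing nitrogen to the methyl-bearing carbon. No bond of either reactant is cut, and every atom of both reactants stands in the product. The product `CO[c:3]1[c:8](Cl)[n:5][n:9](-c2ccccc2)[c:4]1C` is a pyrazole: the two new bonds close a five-membered ring in which N5 and N9 are neighbours. The triple bonds between C8 and N5 and between C3 and C4 have become ring bonds, and the product carries no formal charges. N5 stands bare in the ring, while C8 bears chlorine, C3 methoxy, C4 methyl and N9 phenyl. On geometries from B3LYP-D3(BJ)/def2-SVP throughout: electronic energies in the gas phase, with barriers from the separated molecules. At B3LYP-D3(BJ)/def2-SVP this step's barrier is 2.5 kcal/mol, at ωB97M-V/def2-TZVP 6.1 kcal/mol: a move by +3.6 kcal/mol. Eight of ten of the 112 steps of its class computed alike show a move between +2.6 kcal/mol and +4.8 kcal/mol, with a median of +3.6 kcal/mol: this step lies inside that span. Take the barrier at B3LYP-D3(BJ)/def2-SVP of a next step computed alike and add the median of its class; the barrier at ωB97M-V/def2-TZVP should lie within 1.2 kcal/mol of that: in the class itself that held for eight of ten or more of the steps. If nothing is added, this step's barrier at B3LYP-D3(BJ)/def2-SVP is 3.6 kcal/mol off the one at ωB97M-V/def2-TZVP; once the median is added the distance is 0.0 kcal/mol (the sum: 6.1 kcal/mol): within the allowance. This step is itself among the 112 steps counted.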